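`C[CH2:4][CH2:3][N:8]1C[CH2:9]1`

Two bonds have to break, C4-C3 and C9-H9, and one has to form, C4-H9. The reactant is `C[CH2:4][CH2:3][N:8]1C[CH2:9]1`, a propyl chain on the nitrogen of a three-membered ring. C3 is the methylene group bonded to N8, C4 is the next carbon of the chain, and C9 is a ring carbon that carries H9.

The products are `C1[N+:8]([CH2-:3])=[CH:9]1` and `C[CH3:4]`. The ethyl end of the chain leaves as ethane and takes H9 with it. What remains is the ring, now drawn with a double bond between N8 and C9, a positive formal charge on N8 and a negative one on C3.

Three questions are open. Where do the atoms stand, and what is the energy, at a point in the opening part of the stretch? Is the passing of H9 from C9 to C4 one event or two? How high is the top of the path, and where does it lie?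

Two conventions are needed for what comes next. On the energies, what follows is electronic energy at B3LYP-D3(BJ)/def2-SVP in the gas phase wherever nothing else is named, with each barrier counted from the minimum at the reactant end of the path. On the bonds, by bond order is meant the Wiberg bond order in the IAO basis, by charge the IAO charge.

Look at the chain and at H9 in the opening part of the stretch. What matters there is the distance between C3 and C4, and whether H9 still belongs to C9. In the calculation, 26% into the stretch of the path in which the bonds change, the electronic energy at B3LYP-D3(BJ)/def2-SVP in the gas phase stands at 58.8 kcal/mol above the minimum at the reactant end of the path; C4-H9 is 2.09 Å long (bond order 0.03), C4-C3 is 2.38 Å long (0.77), C9-H9 is 1.09 Å long (0.92).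

The next thing to ask about is the hydrogen itself. H9 sits between two carbons, C9 and C4, and two of the changing bonds share it. How do these two bonds relate in their course? The computed bond orders settle this: along the path C4-H9 and C9-H9 change together.

Where is the top of the path? According to the calculation, the transition state comes at 68% of the stretch of the path in which the bonds change. The atoms there deserve a look, with H9 between its two carbons: 68% into the stretch of the path in which the bonds change, the electronic energy at B3LYP-D3(BJ)/def2-SVP in the gas phase stands at 87.8 kcal/mol above the minimum at the reactant end of the path; C4-H9 is 1.45 Å long (bond order 0.46), C4-C3 is 2.71 Å long (0.32), C9-H9 is 1.36 Å long (0.50).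

How high is that top, taken as a barrier? The path's own level yields a barrier in electronic energy above the minimum at the reactant end of the path at B3LYP-D3(BJ)/def2-SVP in the gas phase that comes to 87.8 kcal/mol. A single-point energy on the same geometries gives a barrier in electronic energy above the minimum at the reactant end of the path at ωB97M-V/def2-TZVP//B3LYP-D3(BJ)/def2-SVP in the gas phase that comes to 96.7 kcal/mol.

What is left to see is the product end. There the things to look at are the place of H9, the distance of the ethyl carbon C4 from C3, and the energy that remains. At that end of the computed path, 98% into the stretch of the path in which the bonds change, the electronic energy at B3LYP-D3(BJ)/def2-SVP in the gas phase stands at 67.8 kcal/mol above the minimum at the reactant end of the path; C4-H9 is 1.10 Å long (bond order 0.89), C4-C3 is 2.91 Å long (0.03), C9-H9 is 1.89 Å long (0.07).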